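`C[C:6](=[O:2])[CH:3]=[C:4]=[O:10].Clc1ccc([C:1]#[CH:5])cc1>>C[c:6]1[o:2][cH:5][c:1](-c2ccc(Cl)cc2)[c:4](=[O:10])[cH:3]1`

`C[C:6](=[O:2])[CH:3]=[C:4]=[O:10].FC(F)(F)[C:1]#[CH:5]>>C[c:6]1[o:2][cH:5][c:1](C(F)(F)F)[c:4](=[O:10])[cH:3]1`

One class holds both reactions shown: taken from left to right as drawn, either one is a [4+2] cycloaddition of an alpha-oxoketene with an alkyne to a 4H-pyran-4-one.

Both members start from the same alpha-oxoketene and end in a six-membered ring. On the left-hand side of each stands that ketene as an open chain: O2 is double-bonded to C6, which carries a methyl group, then comes C3 with its hydrogen, then C4, double-bonded to both C3 and O10. Beside it stands a terminal alkyne, with its triple bond between C1 and C5; C5 carries the hydrogen. On the right-hand side stands one molecule, its ring atoms running O2, C5, C1, C4, C3, C6, with O10 as the carbonyl oxygen on C4.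

Two bonds form that the left-hand side lacks: O2-C5 and C4-C1. No bond is lost outright as drawn: O2-C6 and C3-C4 each drop to a single bond, C5-C1 drops to a double bond, and C6-C3 rises to a double bond.

The one group that is changed is the substituent on C1. In the 4-chlorophenyl member it is a benzene ring bonded to C1 through one ring carbon, with chlorine on the ring carbon opposite. In the trifluoromethyl member it is a carbon bearing three fluorines, bonded to C1. On both sides of each reaction the group sits directly on C1, an atom whose bonds change: on the left on an alkyne carbon, on the right on the ring carbon between C4 and C5. The chlorine of the 4-chlorophenyl member stands further off, across its benzene ring.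

Reactants and products keep their gas-phase structures, and the solvent model is applied to these in a single-point calculation; only the medium changes; the reaction energies stay electronic and at B3LYP-D3(BJ)/def2-SVP; lower means further towards the negative; at 1.0 kcal/mol or less apart, two reaction energies are too close to call; right-hand side less left-hand side, taken between the separate, relaxed molecules of the two sides: that is either member's reaction energy.

In the gas phase the 4-chlorophenyl member shows a reaction energy of -62.2 kcal/mol, the trifluoromethyl member one of -68.6 kcal/mol: the trifluoromethyl member is lower in reaction energy by 6.4 kcal/mol.

In a conductor-like polarizable continuum model of toluene, -61.5 kcal/mol is computed as the reaction energy of the 4-chlorophenyl member, -68.7 kcal/mol as that of the trifluoromethyl member; the difference comes to 7.2 kcal/mol, and the lower value belongs to the trifluoromethyl member.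

On paper, the trifluoromethyl member's reaction forwards and the 4-chlorophenyl member's backwards add up to an exchange, whose energy is the trifluoromethyl member's reaction energy less the 4-chlorophenyl member's.

The 4-chlorophenyl member's reaction energy shifts by +0.7 kcal/mol between the gas phase and the conductor-like model of toluene; the trifluoromethyl member's shifts by -0.1 kcal/mol; the difference was -6.4 kcal/mol and becomes -7.2 kcal/mol: a change of 0.8 kcal/mol.

From 229 reactions of this class 333 pairs were formed and counted: a pair's difference changes by a median of 0.2 kcal/mol, against 0.6 kcal/mol for a reaction energy alone, both as sizes; in eight pairs out of ten the change is 0.5 kcal/mol or less; ranking is possible in the gas phase for 217 pairs: in the conductor-like model of toluene the ranking comes out the same in 207, opposite in none, too close to call in 10; that count includes this pair.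

Given a further pair from this class, take the difference in the conductor-like model of toluene to be its value in the gas phase: within 0.5 kcal/mol of that value eight times out of ten; the ranking is kept in 207 of 217 ranked pairs; one reaction energy alone shifts by 0.6 kcal/mol in the median, at least double the 0.2 kcal/mol of a difference; the counts compare one setting with the other and give no verdict on the continuum model.

Carried over unchanged, this pair's difference would be off by 0.8 kcal/mol, outside the 0.5 kcal/mol allowed; and the trifluoromethyl member keeps the lower reaction energy from the gas phase to the conductor-like model of toluene.

How often such an estimate holds was counted on some computed cases of the class; for further cases it may hold less often.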